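Let us start with what the forecaster had on its desk. It had the structures, the list of bonds that change, the level and the medium. It had no number from the calculation: no length, no charge, no energy. You start from the same place, so here is the reaction as drawn: `CC(C)(C)[C@H:3]([CH:2]=[CH2:1])[O:6][C:7](C(Cl)(Cl)Cl)=[NH:9]>>CC(C)(C)/[CH:3]=[CH:2]\[CH2:1][NH:9][C:7](C(Cl)(Cl)Cl)=[O:6]`

As drawn, from left to right, this step is a [3,3]-sigmatropic rearrangement of an allylic imidate to an amide (the Overman type).

Read the left side with me. C3 bears the tert-butyl group, O6 and the vinyl carbons C2 and C1. C7 bears the trichloromethyl group, with a double bond to N9 and a single bond to O6. Now the right side: N9 hangs on C1, and C7 is a carbonyl carbon. Which bonds change? N9-C1 forms and O6-C3 breaks. C7-O6 and C3-C2 each rise to a double bond, and N9-C7 and C2-C1 each drop to a single bond. Walk along O6, C7, N9, C1, C2 and C3 and you count six atoms, the ring of the chair transition state.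

So what should happen along the way? The forecaster reasoned that an amide carbonyl gained at the expense of an imidate would make the step clearly exothermic, so the transition state should not be late. The forecaster expected the trichloromethyl group to make the imidate oxygen a reasonable leaving group. It reasoned that allylic cation character on C1, C2 and C3 would be stabilized. The forecaster concluded that O6-C3 should be considerably stretched, and that N9-C1 should be still somewhat longer. What about the height? The forecaster reasoned that the cis alkene of the product would push the tert-butyl group into a pseudo-axial place in the chair. That place should cost some energy on top of an intrinsic barrier for the step. The forecaster expected the transition state to be central in position.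

Now to the calculation, beginning with the bond that breaks. The computed path opens with O6-C3 at 1.44 Å at the reactant end of the path, and then comes O6-C3 at 2.03 Å at the transition state. The forecast of 2.00 Å for O6-C3 came out 0.03 Å too short, which counts as a hit.

What of the new bond? Two points of the path mark it: N9-C1 at 1.46 Å at the product end of the path and N9-C1 at 2.24 Å at the transition state. The forecast of 2.20 Å for N9-C1 came out 0.04 Å too short, which counts as a hit.

Lengths alone leave you asking how far each bond has come. The charges are IAO charges and the bond orders are of Wiberg's kind, in the IAO basis, at B3LYP-D3(BJ)/def2-SVP. The saddle point has a bond order of 0.34 for O6-C3 at the transition state and a bond order of 0.27 for N9-C1. At the imidate end of the ring stand a bond order of 1.42 for C7-O6 and a bond order of 1.56 for N9-C7. On the allyl side you find a bond order of 1.35 for C3-C2 and a bond order of 1.56 for C2-C1. Put as progress, O6-C3 has covered 62% of the way to its product bond order, and N9-C1 has covered 28% of the way to its product bond order. The two forming and breaking bonds have made 45% of their change in bond order on average. The blind forecast that the transition state would be central holds: the saddle point is central.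

And the sequence of events? The path has a single stage, and along the path O6-C3 changes before N9-C1. The calculation assigns the saddle point a synchronicity of 0.62 at the transition state.

Next, look at the charges at the two ends of the ring. On the oxygen side the path opens with -0.33 e on O6 at the reactant end of the path, and then comes -0.45 e on O6 at the transition state. On the allyl terminus it opens with -0.29 e on C1 at the reactant end of the path, and then comes -0.14 e on C1 at the transition state.

That leaves the energies, so you need to know how they are counted. Unless something else is named, an energy here is an electronic energy at ωB97M-V/def2-TZVP on geometries from B3LYP-D3(BJ)/def2-SVP in the gas phase, and a barrier is counted from the reactant at its lowest located minimum. For the overall step the calculation has a -10.9 kcal/mol reaction energy in electronic energy between the separate, relaxed molecules of the two sides at ωB97M-V/def2-TZVP//B3LYP-D3(BJ)/def2-SVP in the gas phase. And how high is the climb to the saddle point? The answer is a 43.2 kcal/mol barrier in electronic energy above the reactant at its lowest located minimum at ωB97M-V/def2-TZVP//B3LYP-D3(BJ)/def2-SVP in the gas phase. The blind forecast of 30.0 kcal/mol for the barrier in electronic energy above the reactant at its lowest located minimum at ωB97M-V/def2-TZVP//B3LYP-D3(BJ)/def2-SVP in the gas phase came out 13.2 kcal/mol too low.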